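We put the reaction on the board as drawn: `COC(=O)[C:8](C#N)=[N+:1]=[N-:9].CO[CH:7]=[CH2:2]>>COC(=O)[C@:8]1(C#N)[N:1]=[N:9][C@H:7](OC)[CH2:2]1`. Which nitrogen of the diazo group, the inner one bonded to carbon or the terminal one, changes its charge furthest toward negative on the way to the saddle point?

To name the two molecules, partner A is `COC(=O)[C:8](C#N)=[N+:1]=[N-:9]`, which bears N1, C8 and N9, and partner B is `[CH2:2]=[CH:7]OC`, which bears C2 and C7. The diazo carbon of partner A also carries a methyl ester group and a cyano group; partner B is a vinyl group bonded to a methoxy oxygen. In the product a ring of five atoms is closed, with a nitrogen-nitrogen double bond in it. Two bonds form, C8-C2 and N9-C7; as drawn, none breaks. Where the computed path starts, the reactant end of the path is one complex in which the two partners lie side by side.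

In e, and in the order reactant end of the path, transition state, product end, the labelled atoms bear these IAO charges, at B3LYP-D3(BJ)/def2-SVP: C8 -0.14, -0.05, 0.00; N1 0.26, 0.08, -0.09; N9 -0.04, -0.09, -0.10; C2 -0.35, -0.30, -0.27; C7 0.05, 0.06, 0.17.

N1 is the inner nitrogen of the diazo group, the one drawn with the formal positive charge, bonded to the diazo carbon C8 on one side and to the terminal nitrogen N9 on the other. Among the five labelled atoms, the largest shift toward negative charge among the labelled atoms on the way to the transition state is N1's: 0.18 e. N1 is no end of C8-C2; it sits next to that bond, attached directly to C8. Over the five reacting atoms, by the transition state about half of the shift in charge on the labelled atoms has taken place. Partner B holds the vinyl group and its methoxy group, and partner B has given up 0.12 e of charge at the transition state.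

In the same order, the Wiberg orders (IAO basis, at B3LYP-D3(BJ)/def2-SVP) of the bonds that change: C8-C2 0.00, 0.38, 0.98; N9-C7 0.00, 0.34, 0.93; C8-N1 1.29, 1.14, 0.88; C2-C7 1.89, 1.45, 0.97; N1-N9 2.45, 2.24, 2.01.

The synchronicity at the transition state is 0.98: it is counted only over the bonds that form or break (C8-C2 and N9-C7), not over those that only change their order, and 1 would mean that all of them have gone through the same share of their change in bond order.

C8-C2 joins the diazo carbon, with its ester and cyano groups, to the methylene end of the vinyl group, and N9-C7 joins the terminal nitrogen to the vinyl carbon that bears the methoxy group. For the motion of these atoms at the saddle point, where the reacting atoms make a ring of five atoms, in the mode that belongs to the single imaginary frequency of 470i cm-1 at the transition state, C8-C2 has the largest share of the stretching of the two forming bonds: 61%.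

For the ring closure through C8-C2 and N9-C7, the calculation gives a barrier of 25.0 kcal/mol in electronic energy above the separated molecules at ωB97M-V/def2-TZVP//B3LYP-D3(BJ)/def2-SVP in the gas phase.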